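The reactant side shows one molecule, a carbon chain in which a methyl-bearing carbon carries a carboxylic acid group and is joined to a carbon-carbon double bond with an amino group on each of its carbons. The labelled reaction is `C[CH:8]([C:1](=O)O)/[C:9](N)=[CH:4]\N>>C/[CH:8]=[C:9](\N)[CH:4](N)[C:1](=O)O`. The carboxyl carbon changes its place along the three-carbon unit: C4-C1 forms and C1-C8 breaks, and the reacting atoms form a ring of four atoms at the transition state.

Atom by atom, the IAO charge, at B3LYP-D3(BJ)/def2-SVP, in e at the reactant end of the path, then at the transition state, then at the product end: C1 0.52, 0.47, 0.53; C8 -0.14, -0.21, -0.24; C9 0.05, 0.26, 0.09; C4 -0.11, -0.11, -0.05.

C9 is the middle carbon of the three-carbon unit, bearing an amino group and joined to both C8 and C4; in the calculation, C9 is more positive at the transition state than at either end of the path: by 0.21 e than at the reactant end, by 0.17 e than at the product end. Summed without regard to sign, the charge on the labelled atoms is larger at the transition state than at either end of the path.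

Again reactant end, transition state, product end of the path: the Wiberg orders (IAO basis, at B3LYP-D3(BJ)/def2-SVP) of the bonds that change: C4-C1 0.02, 0.62, 0.94; C1-C8 0.94, 0.61, 0.02; C9-C8 0.97, 1.10, 1.75; C4-C9 1.71, 1.06, 0.95.

C1 is the carbon of the carboxylic acid group, bonded to C8 on the reactant side and to C4 on the product side, and at the transition state C4-C1, which forms, has gone through 66% of its change in bond order, the most among the bonds that form or break, and C1-C8, which breaks, through 36%, the least. C4-C1 and C1-C8 make up 50% and 50% of the stretching of the two forming and breaking bonds in the transition state's imaginary mode (746i cm-1): about even shares.

In the drawn structures C4-C9 drops to a single bond and C9-C8 rises to a double bond, and both of these bonds end at C9. The Wiberg orders of an atom's own changing bonds, summed at the reactant end of the path, then at the transition state, then at the product end: C9 (C9-C8 and C4-C9): 2.68, 2.16, 2.70, with its lowest value at the transition state. Of every 100 labelled carbon and hydrogen atoms, in the steps computed for this set as this one was, that have two or more changing bonds and are more positive at the transition state than at either end of the path, the sum of these bonds' orders is lowest at the transition state, by 0.10 or more against both ends, in 84, neither lowest nor highest by that much in 15, and highest in 1; C9 is one of the 84 with the lowest sum at the transition state.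

For the passage of the carboxyl group from C8 to C4 the calculation gives a barrier in electronic energy above the minimum at the reactant end of the path at ωB97M-V/def2-TZVP//B3LYP-D3(BJ)/def2-SVP in the gas phase that comes to 60.4 kcal/mol.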